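`CC(C)[C:3]1=[C:2](Cl)[C:5](=[O:8])[C:4](=[O:10])[O:7]1>>CC(C)[C:3]([C:2](Cl)=[C:5]=[O:8])=[O:7].[C-:4]#[O+:10]`

`COC[C:3]1=[C:2](Cl)[C:5](=[O:8])[C:4](=[O:10])[O:7]1>>COC[C:3]([C:2](Cl)=[C:5]=[O:8])=[O:7].[C-:4]#[O+:10]`

As drawn, from left to right, either reaction is a loss of carbon monoxide from a furan-2,3-dione to an alpha-oxoketene.

The single change between the two structures is the group on C3: an isopropyl group in the isopropyl member, a methoxymethyl group in the methoxymethyl member. Each reactant is a five-membered ring built from C2, C3, O7, C4 and C5. C3 and C2 are joined by a double bond, C2 carries the chlorine, and C5 and C4 are adjacent carbonyl carbons bearing O8 and O10. O7 is the ring oxygen, bonded to C3 and C4. In both reactions two bonds break, O7-C4 and C4-C5, and none forms. C4 leaves the ring with O10 as carbon monoxide, and C4-O10 rises to a triple bond. In the remaining chain, C2-C3 drops to a single bond, O7-C3 rises to a double bond and C5-C2 rises to a double bond. The changed group is attached directly to C3, an atom that keeps both its neighbours while its bonds to O7 and C2 change order. C3 is one bond away from O7, an end of the breaking bond O7-C4. The open-chain product has a ketone carbonyl at C3, bearing the changed group and joined to the ketene unit formed by C2, C5 and O8.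

The geometries come from the gas phase for both media; the barriers are given in electronic energy, all of them at B3LYP-D3(BJ)/def2-SVP; at 1.0 kcal/mol or less a gap counts as too close to call; both members' barriers are counted from the reactant at its lowest located minimum.

For the isopropyl member the barrier in the gas phase is 30.7 kcal/mol, for the methoxymethyl member it is 28.7 kcal/mol: the two lie 2.0 kcal/mol apart, and the methoxymethyl member has the lower barrier.

The isopropyl member comes to a barrier of 32.6 kcal/mol in a conductor-like polarizable continuum model of toluene, the methoxymethyl member to one of 30.2 kcal/mol: the methoxymethyl member has the lower barrier, by 2.4 kcal/mol.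

Set against the gas phase, the conductor-like model of toluene moves the isopropyl member's barrier by +1.9 kcal/mol and the methoxymethyl member's by +1.5 kcal/mol; with its sign, as the methoxymethyl member's barrier less the isopropyl member's, the gap reads -2.0 kcal/mol and then -2.4 kcal/mol: a move of 0.4 kcal/mol.

Over 345 counted pairs, made of 238 reactions of this class, a barrier's move has a median size of 1.6 kcal/mol, a gap's move one of 0.2 kcal/mol, and eight of ten gaps move by no more than 0.5 kcal/mol; the order that is called in the gas phase, in 196 pairs, stands in the conductor-like model of toluene in 185, is turned round in none and is too close to call in 11; the count takes in this pair too.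

When a further pair of the class is taken up, take the gap in the gas phase as the estimate of the gap in the conductor-like model of toluene, usually to within 0.5 kcal/mol; a single barrier is another matter: its median move, 1.6 kcal/mol, is at least twice the gap's, 0.2 kcal/mol; none of these numbers says how accurate the continuum model is.

Here the gap moves by 0.4 kcal/mol, which is within the allowance of 0.5 kcal/mol; and the order stands: the lower barrier is the methoxymethyl member's in the gas phase and in the conductor-like model of toluene.

How often such an estimate holds was counted on some computed cases of the class; for further cases it may hold less often.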